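`O=C1CC[N+:3](=[CH2:5])[N-:1]1.CC(=O)[C:6](C)=[CH2:7]>>CC(=O)[C@:6]1(C)[CH2:5][N:3]2CCC(=O)[N:1]2[CH2:7]1`

`O=C1CC[N+:3](=[CH2:5])[N-:1]1.CS(=O)(=O)[C:6](C)=[CH2:7]>>CS(=O)(=O)[C@@:6]1(C)[CH2:5][N:3]2CCC(=O)[N:1]2[CH2:7]1`

The pair shown is made of two reactions of a single class: each time, from left to right as drawn, a 1,3-dipolar cycloaddition of an azomethine imine to an alkene.

Common to both reactions is the azomethine imine on the left-hand side: a five-membered ring holding N1, N3 and a carbonyl group, with the carbonyl carbon bonded to N1. N1 carries the formal negative charge and N3 the formal positive charge, and C5 stands outside the ring as a methylene end, double-bonded to N3. The second molecule on the left-hand side has C6 double-bonded to the methylene carbon C7, and C6 also carries a methyl group and one other group. On the right-hand side of each reaction stands a single neutral molecule with two five-membered rings that share both nitrogen atoms; the new ring consists of C5, C6, C7, N1 and N3. Two bonds form, C5-C6 and N1-C7. C5-N3 drops to a single bond, C6-C7 drops to a single bond, and the formal charges on N1 and N3 are gone. The one group changed is the other group on C6: acetyl in the acetyl member, methylsulfonyl in the methylsulfonyl member. The acetyl group is attached through its carbonyl carbon, the methylsulfonyl group through sulfur. On both sides of each reaction, this group stands directly on C6, an atom whose bonds change.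

A difference of 1.0 kcal/mol or less is too close to call; above that, the lower reaction energy is the more negative or less positive one; the reaction energies compared are electronic ones, from the single level B3LYP-D3(BJ)/def2-SVP; in the solvent model no structure is relaxed again: reactants and products stand as optimised in the gas phase; one definition serves both members: right-hand side less left-hand side, taken between the separate, relaxed molecules of the two sides.

In the gas phase, -39.1 kcal/mol is computed as the reaction energy of the acetyl member, -46.1 kcal/mol as that of the methylsulfonyl member; the methylsulfonyl member's reaction energy is the lower of the two, by 7.0 kcal/mol.

For the reaction energy in a conductor-like polarizable continuum model of acetonitrile the calculation returns -32.0 kcal/mol for the acetyl member and -38.0 kcal/mol for the methylsulfonyl member; the two differ by 6.0 kcal/mol, with the methylsulfonyl member the lower.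

Subtracting the acetyl member's reaction energy from the methylsulfonyl member's gives the energy of a formal exchange: the methylsulfonyl member's reaction forwards, the acetyl member's backwards.

On going from the gas phase to the conductor-like model of acetonitrile the reaction energy of the acetyl member shifts by +7.1 kcal/mol, the one of the methylsulfonyl member by +8.1 kcal/mol; with its sign, the difference is -7.0 kcal/mol before and -6.0 kcal/mol after the change, 1.0 kcal/mol apart.

Within the class (288 counted pairs from 303 reactions), this change of medium shifts a reaction energy by 5.5 kcal/mol and the difference within a pair by 0.8 kcal/mol, median sizes; in eight pairs out of ten the difference changes by at most 1.6 kcal/mol; of 200 pairs with a lower member in the gas phase, that member is still the lower in the conductor-like model of acetonitrile in 165, the other one in 3, and the call is too close in 32; this pair was itself counted for the class.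

Given a further pair from this class, the difference in the gas phase is kept as the estimate in the conductor-like model of acetonitrile, with 1.6 kcal/mol either way covering eight cases out of ten; of the 200 ranked pairs the ranking survives in 165; a difference changes by 0.8 kcal/mol in the median, a reaction energy on its own shifts by 5.5 kcal/mol: at least twice as much; the accuracy of the continuum model is not what these counts test.

In this pair the difference changes by 1.0 kcal/mol, within the rule's 1.6 kcal/mol; the methylsulfonyl member stays the lower member, in the gas phase and in the conductor-like model of acetonitrile.

How often such an estimate holds was counted on some computed cases of the class; for further cases it may hold less often.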